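Begin with what the forecaster had in front of it: the structures, the bonds that change, the level, the medium and the questions asked. What it lacked was every number of the calculation, and you will do without them too for a while.

Here is the step: `O=c1o[cH:1][cH:7][cH:8][c:9]1F.C[C:3]#[C:5]c1ccccc1>>C[C:3]1=[C:5](c2ccccc2)[C@@H:1]2OC(=O)[C@@:9]1(F)[CH:8]=[CH:7]2`. The step drawn here, read from left to right, is a Diels-Alder reaction of a 2-pyrone with an alkyne. Partner A is `O=c1o[cH:1][cH:7][cH:8][c:9]1F`, which bears C1, C7, C8 and C9, and partner B is `C[C:3]#[C:5]c1ccccc1`, which bears C3 and C5.

Read the drawing with me. Partner A is a ring of six atoms: the ring oxygen, the carbonyl carbon and four further carbons. C1 is bonded to the ring oxygen. C9 carries the fluorine and is bonded to the carbonyl carbon. In partner B, C3 carries the methyl group and C5 the phenyl group. Which bonds must form? Two of them, C9-C3 and C1-C5. In the product C8-C7 rises to a double bond, C9-C8 and C7-C1 drop to single bonds, and C3-C5 goes from triple to double as drawn.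

What can you make of that with structures alone? The forecaster reasoned that the carbonyl group would pull density out of the pyrone ring, and it expected the alkyne to donate into that ring. It mistook C1 for the electron-rich end of the ring and C9 for the electron-poor end, though the ring oxygen and the carbonyl group polarise the π system the other way round. It reasoned that the phenyl group on C5 would polarise the alkyne and leave C3 as the nucleophilic end. The forecaster concluded that C3 should pair with C9 and that C9-C3 should be the shorter bond at the transition state, with C1-C5 staying longer. For the barrier, the forecaster reasoned that the alkyne would resist distortion and that the ring would have to surrender part of its stabilisation. It reasoned that the energy released would be offset by what the ring gives up, and it judged that the transition state should be central.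

Now open the calculation, and take the geometry to begin with. Where does the bond at the fluorine-bearing carbon stand? The optimised saddle point has C9-C3 measuring 2.24 Å at the transition state. The forecast of 2.15 Å for C9-C3 is 0.09 Å shorter than the calculated value and counts as a hit.

Next comes the bond from the oxygen-bearing carbon to the phenyl-bearing carbon. Here the computed structure has C1-C5 measuring 2.19 Å. The forecast of 2.38 Å for C1-C5 is 0.19 Å longer than the calculated value. Set side by side, C9-C3 at the transition state, 2.24 Å, is longer than C1-C5, 2.19 Å. For a yardstick, the path ends with C9-C3 measuring 1.53 Å at the product end of the path and C1-C5 measuring 1.53 Å.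

How far have the bonds come by the saddle point? By bond order is meant the Wiberg bond order in the IAO basis, by charge the IAO charge, at B3LYP-D3(BJ)/def2-SVP. For the two new bonds you read a bond order of 0.31 for C9-C3 at the transition state and a bond order of 0.34 for C1-C5. The former triple bond stands with a bond order of 2.33 for C3-C5. Inside the ring you find a bond order of 1.45 for C8-C7, a bond order of 1.35 for C9-C8 and a bond order of 1.37 for C7-C1. Put the new bonds on a scale from reactant to product: C9-C3 has covered 32% of the way to its product bond order, and C1-C5 has covered 35% of the way to its product bond order. On average the two forming bonds stand at 34% of their change in bond order. The blind forecast that the transition state would be central does not hold: the saddle point is early. C1-C5 and C9-C3 are about equally far along at the transition state, with a synchronicity of 0.96 at the transition state. Along the path the bonds change in one stage.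

Now for the energies. What follows is electronic energy at ωB97M-V/def2-TZVP on geometries from B3LYP-D3(BJ)/def2-SVP in the gas phase wherever nothing else is named, with each barrier counted from the separated molecules. The step as a whole comes with a reaction energy in electronic energy between the separate, relaxed molecules of the two sides at ωB97M-V/def2-TZVP//B3LYP-D3(BJ)/def2-SVP in the gas phase that comes to -39.7 kcal/mol.

What about the frontier orbitals of the two partners? The gap from the HOMO of partner A to the LUMO of partner B at B3LYP-D3(BJ)/def2-SVP, 5.9 eV, is larger than the gap from the HOMO of partner B to the LUMO of partner A at B3LYP-D3(BJ)/def2-SVP, 4.2 eV.

What goes into the climb? The electronic distortion energy of partner A at B3LYP-D3(BJ)/def2-SVP in the gas phase, 20.2 kcal/mol, is larger than that of partner B, 16.3 kcal/mol. The 20.2 kcal/mol of electronic energy to distort partner A, the 16.3 kcal/mol of electronic energy to distort partner B and the electronic interaction energy of -19.2 kcal/mol between them add up to the barrier of 17.3 kcal/mol in electronic energy above the separated molecules at B3LYP-D3(BJ)/def2-SVP in the gas phase.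

Does a surrounding medium matter in this calculation? Going from the gas phase to the SMD (solvation model based on density) continuum model of toluene at B3LYP-D3(BJ)/def2-SVP, in electronic energy, raises the barrier, counted from the separated molecules, by 1.7 kcal/mol. For the second medium, going from the gas phase to the SMD (solvation model based on density) continuum model of acetonitrile at B3LYP-D3(BJ)/def2-SVP, in electronic energy, raises the barrier, counted from the separated molecules, by 2.4 kcal/mol.

So how high is the barrier across the methods? On the geometries optimised at B3LYP-D3(BJ)/def2-SVP, the saddle point's and those of the minima on both sides, the barrier in electronic energy above the separated molecules in the gas phase comes to 17.3 kcal/mol at B3LYP-D3(BJ)/def2-SVP, 21.3 kcal/mol at B3LYP-D3(BJ)/def2-TZVP, 14.9 kcal/mol at PBE0-D3(BJ)/def2-SVP, 21.0 kcal/mol at ωB97X-D/def2-SVP and 21.5 kcal/mol at ωB97M-V/def2-TZVP. The blind forecast of 27.0 kcal/mol for the barrier in electronic energy above the separated molecules at ωB97M-V/def2-TZVP//B3LYP-D3(BJ)/def2-SVP in the gas phase lies 5.5 kcal/mol over the calculated value.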